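Start with what you can read off the drawing, `C/[C:8](O)=[CH:9]\N[CH:2]=[O:6]>>C[C:8]1(O)[O:6][CH:2]2N[CH:9]21`: a methyl group and a hydroxyl group sit on C8, a hydrogen and a nitrogen sit on C9, and that nitrogen also carries the formyl group, with its hydrogen on C2 and its oxygen O6. In this step, as in every member of its class, a carbon-carbon bond forms, a carbon-oxygen bond forms, a carbon-carbon double bond becomes a single bond and a carbon-oxygen double bond becomes a single bond; the members are steps that start from one molecule, all from a public data set and recomputed here. The sorting looks at the changing bonds and at which of them share an atom, at nothing beyond in the molecule; the members hold up to 9 non-hydrogen atoms.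

What molecule do you have here? It is an enol whose carbon C9 is tied through the nitrogen to a formyl group, so the two double bonds, C8-C9 and C2-O6, lie one nitrogen apart. Which atoms pair up? C9 meets C2, and the new bond C2-C9 forms. C8 meets O6, and the new bond C8-O6 forms. C8-C9 drops to a single bond, and C2-O6 drops to a single bond. At the saddle point the reacting atoms C2, C9, C8 and O6 form a ring of four atoms.

What is new in the product, `C[C:8]1(O)[O:6][CH:2]2N[CH:9]21`? It holds a four-membered ring of C8, O6, C2 and C9 and a three-membered ring of C2, the nitrogen and C9, and the two rings share C2-C9. C8 now bears O6 beside its methyl and hydroxyl groups, and C2 bears O6, the nitrogen, a hydrogen and C9.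

Geometries from B3LYP-D3(BJ)/def2-SVP; on them electronic energies in the gas phase, barriers from the minimum at the reactant end of the path. At B3LYP/def2-SVP this step's barrier is 76.4 kcal/mol, at B3LYP-D3(BJ)/def2-SVP 76.3 kcal/mol: a move by -0.1 kcal/mol. Eight of ten of the 118 steps of its class computed alike show a move between -0.9 kcal/mol and +0.4 kcal/mol, with a median of -0.4 kcal/mol: this step lies inside that span. In the median the class hardly moves, by -0.4 kcal/mol: what matters is the allowance; what carries over to a next step computed alike is the barrier at B3LYP/def2-SVP plus the class's median, with an allowance of 0.8 kcal/mol, as an estimate of the barrier at B3LYP-D3(BJ)/def2-SVP: it held in eight of ten or more of these steps. Taken as it is, this step's barrier at B3LYP/def2-SVP misses the one at B3LYP-D3(BJ)/def2-SVP by 0.1 kcal/mol; adding the median gives 76.0 kcal/mol and leaves 0.3 kcal/mol: within the allowance; on this step the median added makes the miss larger, not smaller. This step belongs to the 118 steps counted.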